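The forecaster saw only the drawn structures, the bonds that change, the level of theory and the medium, and it saw no number from the calculation. Partner A is `[NH2:1][CH:4]1C[CH2:7]1`, which bears N1, C4, C7 and H1, and partner B is `[CH2:5]=[O:6]`, which bears C5 and O6. In partner A, N1 carries H1 and is bonded to the ring carbon C4, and C7 is a neighbour of C4 in the three-membered ring. Partner B is a single carbon-oxygen double bond, with C5 and O6 at its two ends. The product is an open chain with a carbon-nitrogen double bond at one end and an alcohol at the other.

Reading across the arrow, two bonds must form, C5-C7 and O6-H1. Two must break, C7-C4 and N1-H1. C4-N1 rises to a double bond, and C5-O6 drops to a single bond. The three-membered ring opens in this step. The reacting atoms N1, H1, O6, C5, C7 and C4 form a ring of six atoms at the transition state.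

The forecaster reasoned that these changes would run in one cyclic move. It pictured C7 attacking C5, with the lone pair on N1 pushing in toward C4 and the proton passing to O6. The forecaster argued that breaking a ring bond in one move with no catalyst would demand a lot of reorganisation. It guessed a barrier above the complex from that reasoning. It argued that opening the ring and making the new bonds should still release energy overall. The forecaster judged that these two pulls would balance and give a central transition state. It expected the heavy-atom bonds to be roughly midway between made and broken. It pictured the hydrogen shared between N1 and O6, and it guessed a length for N1-H1 and for O6-H1 to suit.

The price of the climb comes next. Barriers are counted from the complex of the two partners; unless something else is named they are given in electronic energy, in the gas phase, at ωB97M-V/def2-TZVP//B3LYP-D3(BJ)/def2-SVP. The cost can be split up by partner: the 45.1 kcal/mol of electronic energy to distort partner A, the 7.5 kcal/mol of electronic energy to distort partner B and the electronic interaction energy of -24.4 kcal/mol between them add up to the barrier of 28.2 kcal/mol in electronic energy above the separated molecules at B3LYP-D3(BJ)/def2-SVP in the gas phase. The step itself carries a 38.2 kcal/mol barrier in electronic energy above the complex of the two partners at ωB97M-V/def2-TZVP//B3LYP-D3(BJ)/def2-SVP in the gas phase. The blind forecast of 42.0 kcal/mol for the barrier in electronic energy above the complex of the two partners at ωB97M-V/def2-TZVP//B3LYP-D3(BJ)/def2-SVP in the gas phase lies 3.8 kcal/mol over the calculated value. Over the whole step the calculation gives a -30.7 kcal/mol reaction energy in electronic energy between the minima at the two ends of the path at ωB97M-V/def2-TZVP//B3LYP-D3(BJ)/def2-SVP in the gas phase. On the orbitals of the two partners, the gap from the HOMO of partner B to the LUMO of partner A at B3LYP-D3(BJ)/def2-SVP, 9.0 eV, is larger than the gap from the HOMO of partner A to the LUMO of partner B at B3LYP-D3(BJ)/def2-SVP, 4.8 eV.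

Now the hydrogen in transit, which is the part a chemist tends to draw with a curly arrow and then forget. The optimised structure has N1-H1 at 1.02 Å at the reactant end of the path and N1-H1 at 1.06 Å at the transition state. The forecast of 1.22 Å for N1-H1 is 0.16 Å longer than the calculated value. The oxygen side of the same hydrogen pairs O6-H1 at 0.98 Å at the product end of the path with O6-H1 at 1.70 Å at the transition state. The forecast of 1.30 Å for O6-H1 is 0.40 Å shorter than the calculated value.

The carbon framework is the other half of the drawing. The ring bond that opens has C7-C4 at 1.52 Å at the reactant end of the path and C7-C4 at 2.05 Å at the transition state. The new carbon-carbon link pairs C5-C7 at 1.54 Å at the product end of the path with C5-C7 at 2.19 Å at the transition state.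

Lengths alone leave open how far each bond has come, and for that a second measure helps: by bond order is meant the Wiberg bond order in the IAO basis, by charge the IAO charge, at B3LYP-D3(BJ)/def2-SVP. The charges on the two heteroatoms move as well. Nitrogen has a charge of -0.55 e on N1 at the reactant end of the path and a charge of -0.41 e on N1 at the transition state. Oxygen has a charge of -0.34 e on O6 at the reactant end of the path and a charge of -0.52 e on O6 at the transition state. The two bonds that only shift in order stand as follows at the saddle point: the calculation has C4-N1 with a bond order of 1.42 and C5-O6 with a bond order of 1.56.

Then the four bonds that really form and break, taken one at a time. C7-C4 stands at 60% of its change in bond order, and C5-C7 stands at 41% of its change in bond order. N1-H1 stands at 17% of its change in bond order, and O6-H1 stands at 13% of its change in bond order. On average the four forming and breaking bonds stand at 33% of their change in bond order. The blind forecast that the transition state would be central does not hold: the saddle point is early.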